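What changes in each of these two fragmentations, and what does the calculation make of them side by side?

Start with the drawings. The first reaction is `O=[CH:9][O:5][CH2:12][C:4](=[O:8])[NH2:11]>>[O:5]=[CH2:12].O=[CH:9][O+:8]=[C-:4][NH2:11]`, and the second reaction is `NC(=O)[N:10]([NH2:14])[CH2:2][OH:3]>>[H]/[N:14]=[N+:10](\C(N)=O)[CH2-:2].[OH2:3]`.

Take the first reaction. What goes in is `O=[CH:9][O:5][CH2:12][C:4](=[O:8])[NH2:11]`, an open chain with two functional groups. At one end sits a primary amide: the carbonyl carbon C4 carries the doubly bonded oxygen O8 and the amino nitrogen N11. C4 is also joined to the methylene carbon C12. C12 is bonded to the oxygen O5, and O5 carries a formyl group whose carbon is C9; that end of the chain is a formate ester. The other oxygen of the formyl group, doubly bonded to C9, has no label and keeps its place throughout. One bond forms and two break. O8-C9 forms: the amide oxygen takes hold of the formyl carbon. O5-C9 breaks, and the formyl group is thereby handed from the ester oxygen to the amide oxygen. C4-C12 breaks, and the methylene carbon is free of the amide carbon. C12-O5 rises to a double bond, and these two atoms leave as formaldehyde, `[O:5]=[CH2:12]`. What remains is `O=[CH:9][O+:8]=[C-:4][NH2:11]`: the formyl group now hangs on O8, O8 is drawn with a formal positive charge and C4 with a formal negative one, and N11 still sits on C4. At the saddle point five of the six named atoms, C9, O5, C12, C4 and O8, form a ring, and N11 stands outside it. The starting molecule has five bonds to hydrogen, one on C9, two on C12 and two on N11, and all five are there again in the products.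

Each barrier is counted from the minimum at the reactant end of the path; all stand at ωB97M-V/def2-TZVP on geometries from B3LYP-D3(BJ)/def2-SVP in the gas phase. Zero-point and thermal terms come from a frequency calculation at B3LYP-D3(BJ)/def2-SVP, at 298.15 K. The first reaction's barrier in kcal/mol: electronic energy 69.8; with zero-point energy 67.2; enthalpy 67.2; free energy (harmonic, 1 atm) 67.7; free energy (low modes after Grimme, 1 M) 67.2.

Now the second reaction. Its starting molecule is `NC(=O)[N:10]([NH2:14])[CH2:2][OH:3]`. The centre is the nitrogen N10, which carries three groups. One is a carbamoyl group, a carbonyl carbon with its own amino group, and none of its atoms bears a label. Another is the amino nitrogen N14, one of whose two hydrogens is H14. The third is a hydroxymethyl group: the methylene carbon C2 and on it the hydroxyl oxygen O3. One bond forms and two break here too. N14-H14 breaks and O3-H14 forms: the hydrogen goes from the amino nitrogen to the hydroxyl oxygen. C2-O3 breaks, and the oxygen leaves with its old hydrogen and with H14 as water, `[OH2:3]`. Left over is `[H]/[N:14]=[N+:10](\C(N)=O)[CH2-:2]`. In that drawing N14 keeps one hydrogen and is doubly bonded to N10, N10 has a formal positive charge, and C2, a methylene end with a formal negative charge, stays on N10. The carbamoyl group is carried along unchanged. The starting molecule has seven bonds to hydrogen: two in the carbamoyl group, two on N14, two on C2 and one on O3.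

From electronic energy to free energy, the second reaction's barrier in kcal/mol reads 66.2 (electronic energy), 61.0 (zero-point energy added), 60.9 (enthalpy), 61.4 (free energy, harmonic, 1 atm), 61.1 (free energy, low modes after Grimme, 1 M). From 1 atm to 1 M neither free-energy barrier moves: in each reaction one species becomes one saddle point. The low modes' treatment after Grimme moves the first reaction's barrier by -0.5 and the second's by -0.3 kcal/mol in the last step, apart from the standard state.

Now put the drawings next to each other. Both starting molecules are open chains built from carbon, nitrogen, oxygen and hydrogen, and both hold a primary amide unit, an amino group on a carbonyl carbon. In both, a neutral molecule with one oxygen leaves: formaldehyde in the first reaction, water in the second. Both of the other products are drawn with a formal positive and a formal negative charge on neighbouring atoms. They also differ in several ways. In the first reaction the amide takes part itself, through its oxygen and its carbon; in the second reaction the carbamoyl group looks on. What travels in the first reaction is a formyl group, from oxygen to oxygen; what travels in the second is a single hydrogen atom, from nitrogen to oxygen. A carbon-carbon bond is cut in the first reaction, and the second has no such bond at all. The positive charge falls on oxygen in one product and on nitrogen in the other.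

Looking at the atoms at the ends of the bonds that change, one or more of the bonds that form or break in the second reaction end at a hydrogen atom, in the first reaction none does; both start from one molecule and end as more than one. For the formate ester that gives formaldehyde, the first reaction's zero-point step, -2.6 kcal/mol, lies between the first and the last tenth of the 206 reactions from one molecule with no hydrogen among the atoms whose bonds form or break, whose changing bonds close a ring of five: median -2.5, first and last tenth -4.4 and -0.4 kcal/mol. Turning to the hydroxymethyl compound and its loss of water, among the 320 reactions from one molecule, where a hydrogen goes from nitrogen to oxygen, the zero-point step has a median of -3.6 and its first and last tenth at -4.7 and -2.2 kcal/mol: the second reaction's, -5.2 kcal/mol, lies below the first. Placing the formyl transfer next to the hydrogen transfer, zero-point energy shifts the second reaction's barrier by -5.2 and the first reaction's by -2.6 kcal/mol; 2.6 kcal/mol lies between the two steps, and the lower one is the second reaction's. Going by the bonds to hydrogen counted off the two starting molecules, above 2,500 cm-1 the first reaction has five modes in the reactant and five at the saddle point, the second seven and six; in both the first count equals the number of bonds to hydrogen atoms. Weighed for the ester and for the hydroxymethyl compound in turn, the modes above 2,500 cm-1 move the first reaction's barrier by -0.6 and the second's by -4.6 kcal/mol: the second reaction's part is the lower by 4.0 kcal/mol; all other modes together move the first's by -2.0 and the second's by -0.6 kcal/mol. As in 78 of 100 pairs of this kind, the reaction with a hydrogen among the atoms whose bonds form or break has the lower zero-point step. The modes above 2,500 cm-1 are the stretches of the bonds to hydrogen; in the second reaction the hydrogen whose bond breaks has no such stretch at the saddle point, and that stretch's zero-point energy comes off the barrier. Back to the ester and the hydroxymethyl compound whole, the first reaction's barrier is the higher in both: by 3.6 kcal/mol in electronic energy and by 6.1 kcal/mol in free energy (low modes after Grimme, 1 M), a gap wider by 2.5 kcal/mol.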